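`C[C@@:1]1(c2ccccc2)[CH2:6][CH:4]=[N:3]1`

We have one bond to break, C6-C1, and the reaction on the board is `C[C@@:1]1(c2ccccc2)[CH2:6][CH:4]=[N:3]1>>C/[C:1](c1ccccc1)=[N:3]\[CH:4]=[CH2:6]`. As drawn, from left to right, this step is a four-electron ring opening of a 1-azetine.

Let us read the drawing slowly. The reactant is a four-membered ring that holds one nitrogen and three carbons. C1 carries a methyl group and a phenyl group, and it is bonded to C6 and to N3. C6 is the methylene carbon of the ring, bonded to C1 and to C4. C4 carries one hydrogen and has its double bond to N3. In the product the ring is gone. C1 still carries its methyl group and its phenyl group. N3 stands between C1 and C4 in an open chain, and C6 is a methylene end on C4. The chain runs C1, N3, C4, C6.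

Now we take the other bonds, as drawn. N3-C1 rises to a double bond. C4-N3 drops to a single bond. C6-C4 rises to a double bond. The drawing shows no bond forming between atoms that were apart.

We want numbers now, so we fix our terms on the board. Throughout, unless something else is named, an energy here is an electronic energy at B3LYP-D3(BJ)/def2-SVP in the gas phase, and a barrier is counted from the minimum at the reactant end of the path. We also note that bond orders are Wiberg bond orders in the IAO basis and charges are IAO charges. The path has a single stage. We follow it from the reactant end.

Where does the transition state lie? The transition state comes at 47% of the stretch of the path in which the bonds change. How far has the bond change come at this saddle point? Judged by how far the bond change has come at the transition state, 49% (under 40% early, over 60% late), the transition state is central; the per cent of the stretch says where it lies on the way, which is another measure. We look at C6-C1 here. At 47% of the stretch of the path in which the bonds change the electronic energy at B3LYP-D3(BJ)/def2-SVP in the gas phase is 30.4 kcal/mol above the minimum at the reactant end of the path, with C6-C1 at 2.16 Å (bond order 0.52).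

How high is the barrier? The climb comes out as a 30.4 kcal/mol barrier in electronic energy above the minimum at the reactant end of the path at B3LYP-D3(BJ)/def2-SVP in the gas phase. Beside it stands a 35.3 kcal/mol barrier in electronic energy above the minimum at the reactant end of the path at ωB97M-V/def2-TZVP//B3LYP-D3(BJ)/def2-SVP in the gas phase.

We go on along the path and stay with C6-C1. At 73% of the stretch of the path in which the bonds change the electronic energy at B3LYP-D3(BJ)/def2-SVP in the gas phase is 22.4 kcal/mol above the minimum at the reactant end of the path, with C6-C1 at 2.38 Å (bond order 0.21).

At 73% of that stretch the path is not yet at its end: the energy there lies 33.9 kcal/mol above the minimum at the product end of the path. The calculation gives a -11.5 kcal/mol reaction energy in electronic energy between the minima at the two ends of the path at B3LYP-D3(BJ)/def2-SVP in the gas phase.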